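The diene `[CH2:4]=[CH:9][C:5](=[CH2:3])F` carries a fluorine on the inner carbon C5, which is joined to the methylene end C3 and to C9; C9 in turn bears the other methylene end, C4. In the quinone `O=C1[CH:2]=[CH:6]C(=O)C(F)=C1` the reacting carbons C6 and C2 each bear one hydrogen and each sit next to a carbonyl group, while the second fluorine stands on the other double bond of the ring. C4-C2 and C3-C6 are new bonds, C9-C5 rises to a double bond, and C4-C9, C5-C3 and C2-C6 each drop to a single bond; the reacting atoms form a ring of six at the exo transition state, and the product is `O=C1C=C(F)C(=O)[C@@H]2CC(F)=CC[C@H]12`. The forecaster reasoned that two carbonyl groups beside the reacting double bond and the fluorine across the ring should make the quinone a strong acceptor. The forecaster thought that the fluorine on the diene would add a push from its lone pair, and it reasoned that the exo barrier should therefore be small for a cycloaddition. For the reaction energy the forecaster argued from two pi bonds traded for two sigma bonds, with some release expected to be given back through lost conjugation at the ring junction. On conventions, barriers are counted from the separated molecules; unless something else is named they are given in electronic energy, in the gas phase, at ωB97M-V/def2-TZVP//B3LYP-D3(BJ)/def2-SVP. The saddle point then stands at a barrier of 17.3 kcal/mol in electronic energy above the separated molecules at ωB97M-V/def2-TZVP//B3LYP-D3(BJ)/def2-SVP in the gas phase. The blind forecast of 14.0 kcal/mol for the barrier in electronic energy above the separated molecules at ωB97M-V/def2-TZVP//B3LYP-D3(BJ)/def2-SVP in the gas phase was 3.3 kcal/mol too low. The product side lies at a -44.9 kcal/mol reaction energy in electronic energy between the separate, relaxed molecules of the two sides at ωB97M-V/def2-TZVP//B3LYP-D3(BJ)/def2-SVP in the gas phase. As for this energy of reaction, the blind forecast of -34.0 kcal/mol for the reaction energy in electronic energy between the separate, relaxed molecules of the two sides at ωB97M-V/def2-TZVP//B3LYP-D3(BJ)/def2-SVP in the gas phase was 10.9 kcal/mol too high. The kinds of energy come next. With vibrations included, going from electronic energy to electronic energy with zero-point energy at B3LYP-D3(BJ)/def2-SVP in the gas phase raises the barrier, counted from the separated molecules, by 1.5 kcal/mol. For the thermal step, going from electronic energy to enthalpy at B3LYP-D3(BJ)/def2-SVP in the gas phase moves the barrier, counted from the separated molecules, by 0.8 kcal/mol, which counts as about the same. The harmonic treatment yields a barrier of 32.0 kcal/mol in free energy (harmonic, 1 atm) above the separated molecules at ωB97M-V/def2-TZVP//B3LYP-D3(BJ)/def2-SVP in the gas phase. In the treatment of low modes after Grimme, the entropy of each vibration lies between that of a harmonic oscillator and that of a free rotor, closer to the rotor the softer the vibration, while zero-point energy and enthalpy stay harmonic. With it, and with the other standard state, the calculation arrives at a barrier of 30.7 kcal/mol in free energy (low modes after Grimme, 1 M) above the separated molecules at ωB97M-V/def2-TZVP//B3LYP-D3(BJ)/def2-SVP in the gas phase. The other starting point of the count is the complex that the two molecules form, which leads to a barrier of 20.8 kcal/mol in electronic energy above the complex of the two partners at ωB97M-V/def2-TZVP//B3LYP-D3(BJ)/def2-SVP in the gas phase.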